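Let us put the two structures up and begin where the forecaster began. The forecaster pictured a carbon group handed from one carbon to another, coupled to a proton handed from one oxygen to another. In the forecaster's view the carbinol would become the carbonyl and the carbonyl would become the carbinol.

What we can read off the drawing ourselves is this. The reactant is `NC[C:4](C[CH:9]=[O:2])([OH:7])[CH2:5]O` and the product is `NC[C:4](C[CH:9]([OH:2])[CH2:5]O)=[O:7]`. C4 carries the hydroxyl group made of O7 and H7, and it carries the hydroxymethyl carbon C5. C9 is the aldehyde carbon, with O2 as its oxygen, and one methylene group stands between C4 and C9. Between the two pictures C5-C4 breaks and C9-C5 forms. O7-H7 breaks and O2-H7 forms. C4-O7 rises to a double bond, and C9-O2 drops to a single bond. The reacting atoms C4, C5, C9, O2, H7 and O7 form a ring of six.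

Now the reasoning toward the barrier. The forecaster reasoned that C5 would have to bridge C4 and C9 at once, in a tight arrangement. It thought the hydroxymethyl carbon a poor migrating group, one that should do little to carry partial charge of either sign, but it was mistaken about positive charge, which a lone pair on that carbon's oxygen stabilises well. The forecaster argued that the developing carbonyl at C4 should help the carbon-carbon cleavage, and that protonation of O2 should help the new bond at C9. With no catalyst at hand it expected the barrier to be high all the same.

On the look of the transition state, the forecaster judged that the product should be somewhat the more stable side. From a high barrier and a mild driving force it expected a central transition state. C5-C4 should then be stretched beyond a normal single bond without being severed. The proton was thought to sit close to O2, with the proton transfer expected to run a little ahead of the carbon migration.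

So we turn to the calculation, geometry first. At the saddle point it gives lengths of 2.12 Å for C9-C5 and 1.47 Å for O2-H7 and 2.32 Å for C5-C4 and 1.06 Å for O7-H7 at the transition state. To say how far each bond has changed we need a convention: by bond order is meant the Wiberg bond order in the IAO basis, by charge the IAO charge, at B3LYP-D3(BJ)/def2-SVP on the data set's geometries. For the two carbon-carbon bonds, C5-C4 has made 70% of its change in bond order at the transition state, and C9-C5 has made 44% of its change in bond order. For the two bonds to the proton, O7-H7 has made 28% of its change in bond order, and O2-H7 has made 27% of its change in bond order. So the guess that the proton transfer would run a little ahead of the carbon migration does not hold. Setting the breaking bonds side by side, the bond order of C5-C4 at the transition state, 0.29, is smaller than that of O7-H7, 0.61. For the ring as a whole, the four forming and breaking bonds have made 42% of their change in bond order on average at the transition state. The two carbon-oxygen bonds come next: the calculation gives a bond order of 1.31 for C4-O7 and a bond order of 1.45 for C9-O2. We can also ask what C5 carries while it sits between its two partners, and the calculation puts -0.19 e on C5, with 0.33 e on C4 and 0.19 e on C9.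

Now we need energies, and a word on them: energies are given in electronic energy at B3LYP-D3/TZVP in the gas phase, unless something else is named, and a barrier is counted from the reactant as the data set optimised it on its own. The RGD1 data set gives the energies, at B3LYP-D3/TZVP; ours, on the set's geometries, are the bond orders and charges, at B3LYP-D3(BJ)/def2-SVP; the set assigned the saddle point to this reaction with a trained classifier, and it reports no path followed from it at a DFT level. For the forward direction the calculation gives a barrier in electronic energy at B3LYP-D3/TZVP in the gas phase (above the reactant as the data set optimised it on its own) that comes to 66.0 kcal/mol. Between the two sides it gives a reaction energy in electronic energy at B3LYP-D3/TZVP in the gas phase (between the molecules of the two sides, each as the data set optimised it on its own) that comes to -5.3 kcal/mol. For the way back it gives a reverse barrier in electronic energy at B3LYP-D3/TZVP in the gas phase (above the product as the data set optimised it on its own) that comes to 71.3 kcal/mol.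

That leaves the verdicts, item by item. On the height of the barrier: the blind forecast of 42.0 kcal/mol for the barrier in electronic energy at B3LYP-D3/TZVP in the gas phase (above the reactant as the data set optimised it on its own) came out 24.0 kcal/mol too low. On the breaking carbon-carbon bond: the blind forecast of 2.15 Å for C5-C4 at the transition state came out 0.17 Å too short. On the proton and its new oxygen: the forecast of 1.20 Å for O2-H7 came out 0.27 Å too short. On the position of the saddle point: the blind forecast that the transition state would be central holds: this is a central transition state.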